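`NC(=O)[C@H]1C[C@]2(C[N:5]1CCC[CH2:6][Br:7])C(=O)Nc1ccccc12`

How high is the barrier to joining N5 to C6 in this step: `NC(=O)[C@H]1C[C@]2(C[N:5]1CCC[CH2:6][Br:7])C(=O)Nc1ccccc12>>NC(=O)[C@H]1C[C@]2(C[N+:5]13CCC[CH2:6]3)C(=O)Nc1ccccc12.[Br-:7]`? The change drawn is a displacement of bromide by an amine of the same chain, which closes a ring.

The answer begins with the drawn structures. Two bonds change: N5-C6 forms and C6-Br7 breaks. In the reactant N5 is a neutral ring nitrogen bearing three carbons: a ring methylene, the ring carbon that holds the primary amide group, and a methylene of the chain. C6 is the methylene end of that four-carbon chain and bears Br7. The chain carries no further substituent. The amine sits in a five-membered ring, and the product has a second five-membered ring around that nitrogen. In the product N5 bears four carbons and a formal positive charge, and Br7 is a bromide anion.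

What does the transition state look like: how long are the two bonds, and how much bonding does each have? Here, GFN2-xTB yielded the Wiberg bond orders. The reactant has C6-Br7 at 1.96 Å at the start of the path. The calculation then has 1.94 Å for N5-C6 and 2.58 Å for C6-Br7 in the transition structure. The same structure carries N5-C6 with a bond order of 0.39 and C6-Br7 with a bond order of 0.49. Beside these stands N5-C6 at 1.51 Å in the path's last minimum.

How high, then, is the barrier, and where does the step finish? Energies and geometries were taken from OrbMol v2, a neural network potential. For the energies, the scale is gas-phase electronic energy, from the starting minimum, except where stated. This step carries a 29.2 kcal/mol barrier. It closes with a reaction energy of 0.5 kcal/mol, from one end of the path to the other, where the products lie together as an ion pair. The barrier belongs to one starting conformer. The potential approximates ωB97M-V/def2-TZVPD. The reaction energy is uphill only because nothing solvates the ions in the gas phase: in a polar solvent such a ring closure runs downhill, to the ammonium salt.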